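The compound `O=C1CC[N+:3](=[CH2:8])[N-:4]1` is a five-membered ring with a carbonyl group and two adjacent nitrogen atoms. N3 bears the formal positive charge and is doubly bonded to the exocyclic methylene carbon C8. N4 bears the formal negative charge and is bonded to the carbonyl carbon. The partner `CCO[C:5]#[CH:6]` has a carbon-carbon triple bond between C5 and C6. C5 bears the ethoxy group through its oxygen atom, and C6 bears a single hydrogen atom. Joining the two molecules needs one new bond at C8 and one at N4, and the two carbons of the triple bond can be assigned to these ends in two ways. On the path named substituted carbon at nitrogen, `O=C1CC[N+:3](=[CH2:8])[N-:4]1.CCO[C:5]#[CH:6]>>CCO[C:5]1=[CH:6][CH2:8][N:3]2CCC(=O)[N:4]21`, C8-C6 and N4-C5 form. On the path named substituted carbon at carbon, `O=C1CC[N+:3](=[CH2:8])[N-:4]1.CCO[C:5]#[CH:6]>>CCO[C:5]1=[CH:6][N:4]2C(=O)CC[N:3]2[CH2:8]1`, C8-C5 and N4-C6 form. In both products C8-N3 drops to a single bond, and the triple bond between C5 and C6 drops to a double bond. The new ring in each product shares the nitrogen-nitrogen bond with the starting ring. The ethoxy-bearing carbon C5 ends bonded to nitrogen on the one path and to C8 on the other.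

The forecaster reasoned that the ethoxy group would donate into the triple bond and make C6 the nucleophilic end of the partner. It reasoned that C8 would be the electrophilic end of the other molecule and that N4 would be the nucleophilic end. The forecaster argued that a bond from C6 to C8 should leave C5 short of electrons and that the ethoxy oxygen should support exactly that. The forecaster judged that the opposite pairing would be electronically mismatched and would leave charge at C6 with no donor to support it. The forecaster expected that the substituted carbon at nitrogen path would have the lower barrier, and it guessed a definite gap between the two barriers.

Unless something else is named, barriers are counted from the separated molecules and given in electronic energy, in the gas phase, at ωB97M-V/def2-TZVP//B3LYP-D3(BJ)/def2-SVP. On the ordering of the two barriers, the blind forecast that the substituted carbon at nitrogen path would have the lower barrier holds: the barrier in electronic energy above the separated molecules at ωB97M-V/def2-TZVP//B3LYP-D3(BJ)/def2-SVP in the gas phase on the substituted carbon at carbon path, 10.1 kcal/mol, is higher than that on the substituted carbon at nitrogen path, 5.8 kcal/mol. The blind forecast of 4.0 kcal/mol for the gap by which the substituted carbon at nitrogen path would lie below the other, both barriers taken in electronic energy above the separated molecules at ωB97M-V/def2-TZVP//B3LYP-D3(BJ)/def2-SVP in the gas phase, came out 0.3 kcal/mol too small, which counts as a hit. The substituted carbon at nitrogen path is favoured over the substituted carbon at carbon path, of the paths computed. In the calculation, the barrier in electronic energy above the separated molecules at ωB97M-V/def2-TZVP//B3LYP-D3(BJ)/def2-SVP in the gas phase of the substituted carbon at nitrogen path lies 4.3 kcal/mol below that of the substituted carbon at carbon path. For the same two paths, the barrier in electronic energy above the separated molecules at B3LYP-D3(BJ)/def2-SVP in the gas phase on the substituted carbon at nitrogen path, -0.3 kcal/mol, is lower than that on the substituted carbon at carbon path, 6.1 kcal/mol. Over the whole step, the reaction energy in electronic energy between the separate, relaxed molecules of the two sides at ωB97M-V/def2-TZVP//B3LYP-D3(BJ)/def2-SVP in the gas phase on the substituted carbon at carbon path, -66.1 kcal/mol, and that on the substituted carbon at nitrogen path, -65.9 kcal/mol, are about the same.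

The transition states come next. By bond order is meant the Wiberg bond order in the IAO basis, by charge the IAO charge, at B3LYP-D3(BJ)/def2-SVP. As common ground, the transition state is early in both paths, and the mean share of their change in bond order that the two forming bonds have made at the transition state of the substituted carbon at carbon path, 27%, and that at the transition state of the substituted carbon at nitrogen path, 24%, are about the same. The balance between the two forming bonds is where the paths part: the synchronicity at the transition state of the substituted carbon at nitrogen path, 0.58, is smaller than that at the transition state of the substituted carbon at carbon path, 0.81. At the transition state of the substituted carbon at nitrogen path, N4-C5 is less advanced than C8-C6. The charges on the reacting atoms give a second contrast. At C8, the charge on C8 at the transition state of the substituted carbon at nitrogen path, -0.13 e, is more positive than that at the transition state of the substituted carbon at carbon path, -0.17 e. C5 and then C6 carry a charge of 0.21 e on C5 at the transition state of the substituted carbon at nitrogen path and a charge of -0.36 e on C6. The same two atoms, again C5 and then C6, carry a charge of 0.10 e on C5 at the transition state of the substituted carbon at carbon path and a charge of -0.30 e on C6. At N4, the charge on N4 at the transition state of the substituted carbon at nitrogen path, -0.37 e, is more negative than that at the transition state of the substituted carbon at carbon path, -0.29 e. Does the charge on N4 at the transition state go along with the barrier in this pair?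

In this pair the lower barrier in electronic energy above the separated molecules at ωB97M-V/def2-TZVP//B3LYP-D3(BJ)/def2-SVP in the gas phase goes with the more negative charge on N4 at the transition state.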